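The first thought on seeing `CC[C:5](C)=[C:9]=O.COC(=O)OC[CH:2]=[O:4]>>CC[C@@:5]1(C)[C:9](=O)[O:4][C@@H:2]1COC(=O)OC` would be that the cumulated double bonds should make C9 strongly electron-poor. The step drawn here, read from left to right, is a [2+2] cycloaddition of a ketene with a carbonyl compound to a beta-lactone. Partner A is `CC[C:5](C)=[C:9]=O`, which bears C5 and C9, and partner B is `COC(=O)OC[CH:2]=[O:4]`, which bears C2 and O4. C5 carries an ethyl group and a methyl group, and C9 is the central carbon of the cumulene, with its oxygen attached. C2 is the aldehyde carbon and bears a carbonate-bearing methylene group, and O4 is the aldehyde oxygen. As drawn, C5-C2 forms and C9-O4 forms, while C5-C9 drops to a single bond and C2-O4 drops to a single bond. The product holds a four-membered ring.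

The forecaster reasoned that C5 would be the nucleophilic end of the cumulene. It reasoned that the two alkyl groups on C5 should raise the electron density there. O4 was expected to act as a lone-pair donor, and C2 was expected to act as an electrophile. The forecaster thought that the carbonate-bearing methylene should make O4 a somewhat poorer donor, and that it should make C2 a better acceptor. It judged that the net effect of that group on the barrier would be modest. The forecaster argued that no Lewis acid would activate the aldehyde, and that bringing two molecules together would carry an entropic penalty. Those two points were expected to fix the height of the barrier in free energy. The forecaster expected C9-O4 to be well advanced at the transition state, and it expected C5-C2 to be still quite long. Both bonds would be partial there, so the forecaster concluded that the transition state should sit roughly midway between reactants and product.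

Now the calculation. The path has a single stage. Its saddle point has a C5-C2 distance of 2.22 Å at the transition state. The forecast of 2.35 Å for C5-C2 came out 0.13 Å too long, which counts as a hit. The optimised structure also has a C9-O4 distance of 1.94 Å. The forecast of 1.95 Å for C9-O4 came out 0.01 Å too long, which counts as a hit. The closed ring then has a C5-C2 distance of 1.56 Å at the product end of the path and a C9-O4 distance of 1.37 Å.

How far have the bonds come at the saddle point? The charges are IAO charges and the bond orders are of Wiberg's kind, in the IAO basis, at B3LYP-D3(BJ)/def2-SVP. The two new bonds show C5-C2 with a bond order of 0.35 at the transition state and C9-O4 with a bond order of 0.33. The other two bonds show C5-C9 with a bond order of 1.32 and C2-O4 with a bond order of 1.40. C5-C2 has covered 36% of the way to its product bond order, and C9-O4 has covered 32% of the way to its product bond order. On average the two forming bonds stand at 34% of their change in bond order. The blind forecast that the transition state would be central does not hold: the transition state is early.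

The frontier orbitals come next: partner A has the HOMO of partner A at -5.9 eV at B3LYP-D3(BJ)/def2-SVP, and partner B has the LUMO of partner B at -1.0 eV at B3LYP-D3(BJ)/def2-SVP. The gap from the HOMO of partner A to the LUMO of partner B at B3LYP-D3(BJ)/def2-SVP, 4.9 eV, is smaller than the gap from the HOMO of partner B to the LUMO of partner A at B3LYP-D3(BJ)/def2-SVP, 6.5 eV. Charge passes between the two molecules on the way: partner A has given up 0.13 e of charge at the transition state, and partner B has taken up 0.13 e of charge at the transition state.

Energies remain. The level is ωB97M-V/def2-TZVP//B3LYP-D3(BJ)/def2-SVP in the gas phase and the energies are given in free energy (harmonic, 1 atm), unless something else is named; a barrier is counted from the separated molecules. Overall the calculation gives a -19.2 kcal/mol reaction energy in free energy (harmonic, 1 atm) between the separate, relaxed molecules of the two sides at ωB97M-V/def2-TZVP//B3LYP-D3(BJ)/def2-SVP in the gas phase. Reaching the saddle-point shapes has its own cost: the electronic distortion energy of partner B at B3LYP-D3(BJ)/def2-SVP in the gas phase, 10.3 kcal/mol, is smaller than that of partner A, 19.6 kcal/mol. The partners in those shapes show an electronic interaction energy of -11.1 kcal/mol between the two distorted partners at the transition state at B3LYP-D3(BJ)/def2-SVP in the gas phase. For the climb, the computed surface has a barrier in electronic energy above the separated molecules at B3LYP-D3(BJ)/def2-SVP in the gas phase that comes to 18.9 kcal/mol. Finally the calculation arrives at a barrier in free energy (harmonic, 1 atm) above the separated molecules at ωB97M-V/def2-TZVP//B3LYP-D3(BJ)/def2-SVP in the gas phase that comes to 39.2 kcal/mol. The blind forecast of 35.0 kcal/mol for the barrier in free energy (harmonic, 1 atm) above the separated molecules at ωB97M-V/def2-TZVP//B3LYP-D3(BJ)/def2-SVP in the gas phase came out 4.2 kcal/mol too low.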